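Look at what sits on the reacting atoms in `O=[C:1]=[CH:8]F.COC(=O)OC[CH:6]=[O:7]>>COC(=O)OC[C@@H:6]1[C@H:8](F)[C:1](=O)[O:7]1`. On the left stand two small molecules. One is a ketene, four heavy atoms in all: C1 carries one double bond to its own oxygen and another to C8, and C8 bears one fluorine and one hydrogen. The other is an aldehyde: C6 carries one hydrogen, a double bond to O7 and a methylene group. That methylene links through an oxygen to a methyl carbonate, so the carbonate group stands one carbon away from C6 and holds no reacting atom itself. So of the two substituents, the fluorine sits directly on a reacting carbon and the carbonate does not.

The product on the right holds a four-membered ring, a beta-lactone. Walking round it on the drawing gives C6 bonded to C8, C8 to C1, C1 to O7, and O7 back to C6. Two bonds must form to make that ring: C8-C6 is a new bond between the fluorine-bearing carbon and the aldehyde carbon, and C1-O7 is a new bond between the ketene's carbonyl carbon and the aldehyde oxygen. One double bond in each partner ends up single in the product. C1 keeps the double bond to its own oxygen, which becomes the lactone carbonyl. In the product C6 holds a hydrogen, O7, C8 and the carbonate chain, while C8 holds a hydrogen, the fluorine, C1 and C6, and the drawing fixes the configuration at both carbons.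

How high is the barrier for this step? Each number in a solvent rests on single points at the gas-phase geometries, in electronic energy at B3LYP-D3(BJ)/def2-SVP, and is set against the gas phase; the barrier is counted from the complex of the two partners; up to 0.5 kcal/mol counts as about the same. For joining the ketene and the aldehyde into the lactone, the calculation finds a barrier of 17.6 kcal/mol in the gas phase. The fluorine stays on C8 and the carbonate chain on C6 on both sides of the arrow. With the conductor-like model, acetonitrile lowers the barrier by 0.1 kcal/mol; toluene leaves it unchanged to the tenth of a kcal/mol: both count as about the same as in the gas phase. With SMD, acetonitrile lowers the barrier by 0.4 kcal/mol; toluene lowers it by 0.4 kcal/mol: both count as about the same as in the gas phase. The conductor-like model and SMD lie within 0.5 kcal/mol of each other in the barrier, for each solvent. The charges are IAO charges. The labelled atoms are C1 and C8 of the ketene and C6 and O7 of the aldehyde: at them C8-C6 and C1-O7 form, while C8-C1 and C6-O7 each drop to a single bond. The labelled atoms bear about as much charge, whatever its sign, at the transition state as at the reactant end of the path. In every 100 steps computed alike whose labelled atoms bear about as much charge, signs aside, at the transition state, acetonitrile in the conductor-like model lowers the barrier in 48, raises it in 17 and leaves it about the same in 35: this step belongs to the 35 with about the same barrier; in SMD acetonitrile leaves this step's barrier about the same.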